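Start with the drawing. Each reactant has a ring of five atoms, four carbons and one oxygen. In the 4-chlorophenyl member, `N#C[C:7]1=[C:1](c2ccc(Cl)cc2)[O:9][C:8](=[O:5])[C:3]1=[O:10]`, the 4-chlorophenyl group sits on C1, a cyano group sits on C7, and the two carbonyl oxygens, O5 on C8 and O10 on C3, stand on neighbouring ring carbons. In the propyl member, `CCC[C:1]1=[C:7](C#N)[C:3](=[O:10])[C:8](=[O:5])[O:9]1`, a propyl group takes the place on C1, and everything else is drawn alike.

The step for the 4-chlorophenyl member is `N#C[C:7]1=[C:1](c2ccc(Cl)cc2)[O:9][C:8](=[O:5])[C:3]1=[O:10]>>N#C[C:7]([C:1](c1ccc(Cl)cc1)=[O:9])=[C:3]=[O:10].[C-:8]#[O+:5]`, and for the propyl member it is `CCC[C:1]1=[C:7](C#N)[C:3](=[O:10])[C:8](=[O:5])[O:9]1>>CCC[C:1]([C:7](C#N)=[C:3]=[O:10])=[O:9].[C-:8]#[O+:5]`. Two bonds break, O9-C8 and C8-C3, and C8 leaves with O5 as carbon monoxide. C1 loses no bond in the drawing, but O9-C1 rises to a double bond and C7-C1 drops to a single bond. C3-C7 rises to a double bond and C8-O5 to a triple bond in the same step. The group that was changed therefore sits on an atom whose bonds are rewritten, and that atom is next to O9, one end of a breaking bond.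

What does swapping that group do? How high is the barrier with each group? Does anything shift at O9-C8, the breaking bond nearest to C1, or at C8-C3, on the far side of C8?

The barrier comes first. Energies are given in electronic energy at ωB97M-V/def2-TZVP//B3LYP-D3(BJ)/def2-SVP in the gas phase and a barrier is counted from the reactant at its lowest located minimum, unless something else is named. For this pair, going from the propyl member to the 4-chlorophenyl member raises the barrier in electronic energy above the reactant at its lowest located minimum at ωB97M-V/def2-TZVP//B3LYP-D3(BJ)/def2-SVP in the gas phase by 2.2 kcal/mol, from 27.0 kcal/mol to 29.2 kcal/mol.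

Now the transition state of each member. The bond to inspect is O9-C8, then C8-C3, and then the charges on the atoms at the ends of those bonds, O9, C8 and C3. The bond orders are of Wiberg's kind, in the IAO basis and the charges are IAO charges, at B3LYP-D3(BJ)/def2-SVP. In the calculation, the two members are about the same in the O9-C8 distance, the C8-C3 distance, the charge on O9, the charge on C8 and the charge on C3, all at the transition state.

Where on the path do these saddle points stand? Here, the transition state is late in both members.

The path ends at the open-chain partner and carbon monoxide, each relaxed on its own. At that end, the reaction energy in electronic energy between the separate, relaxed molecules of the two sides at ωB97M-V/def2-TZVP//B3LYP-D3(BJ)/def2-SVP in the gas phase for the propyl member, 15.4 kcal/mol, is lower than that for the 4-chlorophenyl member, 17.1 kcal/mol.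

A last look at the two barriers: the barrier in electronic energy above the reactant at its lowest located minimum at B3LYP-D3(BJ)/def2-SVP in the gas phase for the 4-chlorophenyl member, 32.7 kcal/mol, is higher than that for the propyl member, 28.5 kcal/mol.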